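What did the forecaster have to go on? Only the drawn structures, the list of bonds that change, and the level and medium. No number of any calculation was in view.

What do the structures show? One reactant is `[H]/[N:4]=[C:2](/C)N`, in which C2 carries a methyl group and an amino group and is double-bonded to N4. The other reactant is `N/[CH:9]=[CH:8]\O`, in which C9 carries an amino group and C8 a hydroxyl group. In the product `C[C:2]1(N)[NH:4][CH:9](N)[CH:8]1O` these four atoms make up a four-membered ring. Two new bonds are needed: C2-C8 forms and N4-C9 forms. C8-C9 drops to a single bond, and C2-N4 drops to a single bond.

How did the forecaster picture the saddle point? The forecaster reasoned that two double bonds could not close a four-membered ring evenly without a heavy electronic penalty. It therefore expected a polar, uneven closure. The forecaster judged that the amino group on C9 would push electron density onto C8, so that C8 should be the nucleophilic carbon. The forecaster thought that C2 would be the electrophilic site of the other reactant. From this it expected C2-C8 to be the shorter of the two partial bonds, and it expected N4-C9 to remain long. In overall progress the forecaster expected a central transition state.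

How high did the forecaster place the barrier? The forecaster argued that the amino and methyl groups on C2 should dampen its electrophilic character. The forecaster thought that the four-membered ring and the loss of both conjugated systems would add to the cost. It also expected the two heteroatom groups on the alkene to keep the barrier below that of an even closure.

What does the ring look like at the saddle point? The calculation gives lengths of 1.84 Å for C2-C8 and 2.45 Å for N4-C9 at the transition state. For what follows, bond orders are Wiberg bond orders in the IAO basis and charges are IAO charges, at B3LYP-D3(BJ)/def2-SVP on the data set's geometries. The calculation then gives C2-C8 with a bond order of 0.57 at the transition state and N4-C9 with a bond order of 0.16. On how far each has come: C2-C8 has made 62% of its change in bond order, and N4-C9 has made 16% of its change in bond order. For the pair, on average the two forming bonds stand at 39% of their change in bond order. The two former double bonds appear as C8-C9 with a bond order of 1.11 and C2-N4 with a bond order of 1.26.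

Where does the charge sit? The calculation places -0.77 e on N4 and 0.29 e on C2. On the alkene carbons it places -0.05 e on C8 and 0.14 e on C9.

What are the energies? For these, the level is B3LYP-D3/TZVP in the gas phase and the energies are given in electronic energy, unless something else is named; a barrier is counted from the separate reactants, each as the data set optimised it on its own. The energies are the RGD1 data set's own, at B3LYP-D3/TZVP; the set assigned the saddle point to this reaction with a trained classifier and reports no path followed from it at a DFT level; bond orders and charges are ours, at B3LYP-D3(BJ)/def2-SVP on the data set's geometries. The calculation gives a barrier of 45.6 kcal/mol in electronic energy at B3LYP-D3/TZVP in the gas phase (above the separate reactants, each as the data set optimised it on its own). For the two sides it gives a reaction energy of -2.3 kcal/mol in electronic energy at B3LYP-D3/TZVP in the gas phase (between the molecules of the two sides, each as the data set optimised it on its own). For the way back it gives a reverse barrier of 47.9 kcal/mol in electronic energy at B3LYP-D3/TZVP in the gas phase (above the product as the data set optimised it on its own).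

What became of the two lengths? For the carbon-carbon contact, the blind forecast of 2.05 Å for C2-C8 at the transition state came out 0.21 Å too long. For the nitrogen-carbon contact, the forecast of 2.55 Å for N4-C9 came out 0.10 Å too long, which counts as a hit.

What became of the position of the saddle point? Here the blind forecast that the transition state would be central does not hold: the saddle point is early.

What became of the barrier? Here the blind forecast of 32.0 kcal/mol for the barrier in electronic energy at B3LYP-D3/TZVP in the gas phase (above the separate reactants, each as the data set optimised it on its own) came out 13.6 kcal/mol too low.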